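The bonds to be made and broken are named by the labels of this reaction: `N[O:5][CH3:4].C/[CH:9]=[CH:3]\N>>C[CH:9]([CH:3](N)[O:5]N)[CH3:4]`. A carbon-carbon bond forms, a carbon-oxygen bond forms, a carbon-oxygen bond breaks and a carbon-carbon double bond becomes a single bond: this pattern the step shares with the other members of its class, steps that start from two molecules, all from a public data set, all recomputed alike. The sorting looks at the changing bonds and at which of them share an atom, at nothing beyond in the molecules; the members hold up to 10 non-hydrogen atoms. C4-C9 and O5-C3 have to be made and C4-O5 has to be broken, while C3-C9 drops to a single bond. One molecule, `[CH3:4][O:5]N`, is methoxyamine: O5 carries the methyl carbon C4 and an amino group. The other, `C/[CH:9]=[CH:3]\N`, is an enamine, a propene with an amino group at one end of its double bond. C3 bears that amino group and one hydrogen, C9 bears a methyl group and one hydrogen, and as drawn the methyl group and the amino group stand cis across the double bond. Each carbon of that double bond takes one end of the broken bond. At the saddle point C3, C9, C4 and O5 form a ring of four atoms. In the product, `C[CH:9]([CH3:4])[CH:3](N)[O:5]N`, C9 bears two methyl groups and one hydrogen, and C3 bears the amino group, one hydrogen and, through O5, an aminooxy group. On geometries from B3LYP-D3(BJ)/def2-SVP throughout: electronic energies in the gas phase, with barriers from the separated molecules. At M06-2X/def2-TZVP this step's barrier is 77.8 kcal/mol, at ωB97M-V/def2-TZVP 74.7 kcal/mol: a move by -3.1 kcal/mol. Of its class 179 steps are computed alike: for them that move has a median of -2.8 kcal/mol, and eight of ten lie between -4.1 kcal/mol and -1.7 kcal/mol: this step lies inside that span. For a next step computed alike expect the barrier at ωB97M-V/def2-TZVP within 1.3 kcal/mol of its barrier at M06-2X/def2-TZVP plus the class's median: the sum lay that near in eight of ten or more of the steps counted. This step's own barriers, 77.8 kcal/mol at M06-2X/def2-TZVP and 74.7 kcal/mol at ωB97M-V/def2-TZVP, differ by 3.1 kcal/mol; the class's median added gives a sum of 75.0 kcal/mol, 0.3 kcal/mol away: within the allowance. This step is one of the 179 steps counted.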